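The ring of `Cn1cc[n:9]c1` has five atoms, two of them nitrogen, and one nitrogen bears a methyl group. N9 is the other ring nitrogen and carries no methyl group. In `CO[CH2:8][Br:6]`, C8 bears Br6 on one side and the oxygen of a methoxy group on the other.

What do the drawn structures say will change? As drawn, the reaction is `Cn1cc[n:9]c1.CO[CH2:8][Br:6]>>CO[CH2:8][n+:9]1ccn(C)c1.[Br-:6]`. N9-C8 forms and C8-Br6 breaks. Br6 ends as bromide, and the formal positive charge stands on N9 in the ring of `COC[n+]1ccn(C)c1`.

As drawn, from left to right, this step is a Menshutkin-type alkylation of an azine or azole at nitrogen by an alkyl halide.

What might one foresee from these structures alone? The forecaster reasoned that an oxygen lone pair next to C8 would stabilise positive charge there as the carbon-bromine bond stretched. The forecaster expected C8-Br6 to break earlier than N9-C8 would form. The forecaster concluded that the oxygen and the polar medium should help the charges to separate and bring the transition state early along the path. It thought N9 a good nucleophile and C8 a highly reactive carbon, and it expected a low barrier above the complex of the two partners. A smooth path in one stage should follow, through a single transition state and with no intermediate.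

On the energy scale, what follows is electronic energy at B3LYP-D3(BJ)/ma-def2-SVP (with p functions on hydrogen) in a conductor-like polarizable continuum model of acetonitrile, with each barrier counted from the complex of the two partners, wherever nothing else is named; the geometries were optimised in that medium too. By bond order is meant the Wiberg bond order in the IAO basis, by charge the IAO charge.

The atoms to watch in the calculation are N9, C8 and Br6: 25% into the stretch of the path in which the bonds change, the electronic energy at B3LYP-D3(BJ)/ma-def2-SVP (with p functions on hydrogen) in a conductor-like polarizable continuum model of acetonitrile stands at 4.2 kcal/mol above the complex of the two partners; N9-C8 is 2.63 Å long (bond order 0.08), C8-Br6 is 2.44 Å long (0.52).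

Where does the transition state lie? The transition state comes at 37% of the stretch of the path in which the bonds change. The blind forecast that the transition state would be early holds: judged by how far the bond changes have come at the transition state, 36% on average (under 40% early, over 60% late), the transition state is early; the per cent of the stretch says where it lies on the way, which is another measure.

Do N9-C8 and C8-Br6 change together or one after the other? C8-Br6 has made half of its change by 32% of the stretch of the path in which the bonds change, and N9-C8 has made half of its change by 68% of that stretch. At the transition state, N9-C8 is less advanced than C8-Br6. As to the sequence, the blind forecast that C8-Br6 would change before N9-C8 along the path holds: along the path N9-C8 lags behind C8-Br6.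

How many stages does the path have? The forecast that the path would run in one stage holds: the path has a single stage.

How high is the barrier? The calculation gives a barrier of 7.7 kcal/mol above the complex of the two partners, in electronic energy at ωB97M-V/def2-TZVP//B3LYP-D3(BJ)/ma-def2-SVP (with p functions on hydrogen) in a conductor-like polarizable continuum model of acetonitrile. The path's own profile has a barrier of 4.9 kcal/mol above the complex of the two partners, in electronic energy at B3LYP-D3(BJ)/ma-def2-SVP (with p functions on hydrogen) in a conductor-like polarizable continuum model of acetonitrile. The blind forecast of 9.0 kcal/mol for the barrier in electronic energy above the complex of the two partners at B3LYP-D3(BJ)/ma-def2-SVP (with p functions on hydrogen) in a conductor-like polarizable continuum model of acetonitrile turned out 4.1 kcal/mol too high.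

Back on the path, C8 is the atom to look at: 100% into the stretch of the path in which the bonds change, the electronic energy at B3LYP-D3(BJ)/ma-def2-SVP (with p functions on hydrogen) in a conductor-like polarizable continuum model of acetonitrile stands at 18.4 kcal/mol below the complex of the two partners; N9-C8 is 1.59 Å long (bond order 0.84), C8-Br6 is 3.35 Å long (0.02).

The point at 100% of that stretch is not the path's end: its energy stands 8.5 kcal/mol above the minimum at the product end of the path. The step comes out with a -26.9 kcal/mol reaction energy between the minima at the two ends of the path, in electronic energy at B3LYP-D3(BJ)/ma-def2-SVP (with p functions on hydrogen) in a conductor-like polarizable continuum model of acetonitrile.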